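What barrier does this step have, and what do I allow for on a next step of its kind?

Start from the drawing: `O=[C:2]=[CH:5]/[CH:1]=[CH:4]\[CH:8]=[CH:7]/C1CCC1>>O=[C:2]1[CH:5]=[CH:1][CH:4]=[CH:8][C@H:7]1C1CCC1`. As drawn, from left to right, this step is a six-electron ring closure of a dienylketene to a cyclohexa-2,4-dienone.

Look at the two carbons that must join. C2 is the central carbon of the ketene: it carries the oxygen by a double bond, is double-bonded to C5 and has no hydrogen. C7 stands at the other end of the chain, where it bears one hydrogen and a cyclobutyl group and is double-bonded to C8. Between them run C5, C1, C4 and C8, each with one hydrogen, and the C1-C4 double bond is drawn cis, as is the C8-C7 double bond. The new bond C2-C7 forms and closes a six-membered ring. C2-C5 drops to a single bond, C5-C1 rises to a double bond, C1-C4 drops to a single bond, C4-C8 rises to a double bond, and C8-C7 drops to a single bond. In the product, C2 is a ring ketone carbon, and C7 is a stereocentre bearing hydrogen, the cyclobutyl group, C2 and C8.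

Electronic energies in the gas phase, barriers from the minimum at the reactant end of the path; both levels on geometries from B3LYP-D3(BJ)/def2-SVP. 11.3 kcal/mol at B3LYP-D3(BJ)/def2-SVP, 12.5 kcal/mol at B3LYP-D3(BJ)/def2-TZVP: this step's barrier moves by +1.2 kcal/mol between the two. The class's own record, 62 steps computed alike: a median move of +1.0 kcal/mol, eight of ten from +0.8 kcal/mol to +1.2 kcal/mol: this step lies at the upper edge of that span. A next step of this class computed alike: its barrier at B3LYP-D3(BJ)/def2-SVP plus the class's median, give or take 0.2 kcal/mol, is what to expect at B3LYP-D3(BJ)/def2-TZVP: it held in eight of ten or more of these steps. This step's own barriers, 11.3 kcal/mol at B3LYP-D3(BJ)/def2-SVP and 12.5 kcal/mol at B3LYP-D3(BJ)/def2-TZVP, differ by 1.2 kcal/mol; once the median is added the distance is 0.2 kcal/mol (the sum: 12.3 kcal/mol): within the allowance. This step is itself among the 62 steps counted.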